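`CC(=O)N(C)C[CH2:3][C:7](=O)[N:5]=[N+:4]=[N-:1]>>CC(=O)N(C)C[CH2:3][N:5]=[C:7]=O.[N:4]#[N:1]`

`O=[C:7]([N:5]=[N+:4]=[N-:1])[CH2:3]COc1ccccc1>>[N:1]#[N:4].O=[C:7]=[N:5][CH2:3]COc1ccccc1`

Taken from left to right as drawn, the one reaction is a Curtius rearrangement and so is the other.

The two structures differ in one group: an acetyl(methyl)amino group in the acetyl(methyl)amino member, a phenoxy group in the phenoxy member. On the left-hand side of each reaction stands a single molecule, an acyl azide, in which the carbonyl carbon C7 is bonded to the methylene carbon C3 and to N5, the inner end of the azide chain N5, N4, N1. On the right-hand side stand two molecules: an isocyanate, with the chain N5, C7 and oxygen, and dinitrogen, made of N4 and N1. For both reactions the drawn change is the same. C3-N5 forms, and the right-hand side has this bond where the left-hand side has none. C3-C7 breaks, and N5-N4 breaks. C7-N5 rises to a double bond. N4-N1, drawn double in the azide, is a triple bond in dinitrogen. The changed group is bonded, through nitrogen in the acetyl(methyl)amino member and through oxygen in the phenoxy member, to an unlabelled methylene carbon, and that carbon is bonded to C3. On the left-hand side and on the right-hand side alike, the group thus stands on no atom whose bonds change and next to none: one carbon lies between it and C3.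

At neither level is a structure relaxed again: reactants and products stand as optimised at B3LYP-D3(BJ)/def2-SVP; right-hand side less left-hand side, taken between the separate, relaxed molecules of the two sides: that is either member's reaction energy; lower means more negative or less positive, and a lower member is named only where the two differ by more than 1.0 kcal/mol; the four reaction energies are electronic energies, computed for the gas phase.

Taken at M06-2X/def2-TZVP, the reaction energy is -52.2 kcal/mol in the acetyl(methyl)amino member's case and -54.2 kcal/mol in the phenoxy member's: a difference of 2.0 kcal/mol, and the phenoxy member lies lower.

The acetyl(methyl)amino member's reaction energy at ωB97M-V/def2-TZVP amounts to -52.4 kcal/mol, the phenoxy member's to -54.4 kcal/mol; the two differ by 2.0 kcal/mol, with the phenoxy member the lower.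

The phenoxy member's reaction energy less the acetyl(methyl)amino member's equals the energy of an exchange on paper, in which the phenoxy member's reaction runs forwards and the acetyl(methyl)amino member's backwards.

From M06-2X/def2-TZVP to ωB97M-V/def2-TZVP, -0.2 kcal/mol is the shift of the acetyl(methyl)amino member's reaction energy and -0.2 kcal/mol that of the phenoxy member's: the difference stays at -2.0 kcal/mol, the same to the tenth.

In this class, where 297 pairs of 203 reactions are counted, the median sizes are 0.2 kcal/mol for the shift of a reaction energy and 0.1 kcal/mol for the change of a difference; in eight pairs out of ten the change stays at 0.3 kcal/mol or less; ranking is possible at M06-2X/def2-TZVP for 143 pairs: at ωB97M-V/def2-TZVP the ranking comes out the same in 138, opposite in none, too close to call in 5; this pair was itself counted.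

In the case of one more pair from this class, take the difference at ωB97M-V/def2-TZVP to be its value at M06-2X/def2-TZVP: within 0.3 kcal/mol of that value eight times out of ten; the lower member stays the lower in 138 of 143 pairs that can be ranked; one reaction energy alone shifts by 0.2 kcal/mol in the median, at least double the 0.1 kcal/mol of a difference; the accuracy of either level is not what these counts test.

The rule holds exactly here: the difference is the same to the tenth at both settings; at M06-2X/def2-TZVP as at ωB97M-V/def2-TZVP, the lower reaction energy belongs to the phenoxy member.

How often such an estimate holds was counted on some computed cases of the class; for further cases it may hold less often.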